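Let us begin with what the drawing gives us. On the board stand the diazo compound `[N-]=[N+]=Cc1ccc(Cl)cc1` and the alkyne `CC#CCC#N`, and the step we care about is `Clc1ccc([CH:3]=[N+:1]=[N-:8])cc1.C[C:5]#[C:2]CC#N>>C[C:5]1=[C:2](CC#N)[C@H:3](c2ccc(Cl)cc2)[N:1]=[N:8]1`. C3 carries a hydrogen and the chlorophenyl ring, C5 carries a methyl group, and C2 carries the cyanomethyl group. Two bonds form, C3-C2 and N8-C5, and a ring of five atoms closes.

Now we change one thing. We take the alkyne `C[C:5]#[C:2]C(F)F`, where the difluoromethyl group stands on C2 in place of the cyanomethyl group. The change therefore sits directly on an atom that gains a bond. In both alkynes a saturated carbon stands between C2 and the fluorine atoms or the cyano group.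

What might one make of that from the structures alone? The forecaster reasoned that the barrier would hang mainly on how well the group on C2 would pull electron density out of the triple bond. The forecaster thought the two fluorine atoms would pull strongly on C2, and it argued that the carbon-fluorine antibonding orbitals could accept the density arriving there from C3. To the forecaster the pull of the cyano group would reach C2 diluted. The forecaster expected the difluoromethyl member to have the lower barrier, and it guessed a size for the gap.

The setting, unless another is named: electronic energy, ωB97M-V/def2-TZVP//B3LYP-D3(BJ)/def2-SVP, the gas phase, with a barrier measured from the complex of the two partners. The blind forecast that the difluoromethyl member would have the lower barrier holds: the barrier in electronic energy above the complex of the two partners at ωB97M-V/def2-TZVP//B3LYP-D3(BJ)/def2-SVP in the gas phase for the cyanomethyl member, 22.6 kcal/mol, is higher than that for the difluoromethyl member, 19.3 kcal/mol. On the size of the gap, the blind forecast of 1.5 kcal/mol for the gap by which the difluoromethyl member would lie below the other, both barriers taken in electronic energy above the complex of the two partners at ωB97M-V/def2-TZVP//B3LYP-D3(BJ)/def2-SVP in the gas phase, came out 1.8 kcal/mol too small, which counts as a hit. Put as one difference between the two members, the barrier in electronic energy above the complex of the two partners at ωB97M-V/def2-TZVP//B3LYP-D3(BJ)/def2-SVP in the gas phase of the cyanomethyl member lies 3.3 kcal/mol above that of the difluoromethyl member.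

Next we look at each member's transition state. The charges are IAO charges and the bond orders are of Wiberg's kind, in the IAO basis, at B3LYP-D3(BJ)/def2-SVP. The changed group sits on C2. We ask about C3-C2, and then about N8-C5. The transition state is early in both members. The two members are about the same in the C3-C2 distance, the N8-C5 distance, the charge on C3 and the charge on N8, all at the transition state.

Now we turn to the two alkyne carbons. At C2, the atom with the changed group, the charge on C2 at the transition state of the difluoromethyl member, -0.14 e, is more negative than that at the transition state of the cyanomethyl member, -0.10 e. On C5, the carbon with the methyl group, the charge on C5 at the transition state of the difluoromethyl member, -0.01 e, is more positive than that at the transition state of the cyanomethyl member, -0.04 e.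

Where does the step end? The path arrives at the ring `CC1=C(CC#N)[C@H](c2ccc(Cl)cc2)N=N1` for one member and at `CC1=C(C(F)F)[C@@H](c2ccc(Cl)cc2)N=N1` for the other, and the reaction energy in electronic energy between the minima at the two ends of the path at ωB97M-V/def2-TZVP//B3LYP-D3(BJ)/def2-SVP in the gas phase for the cyanomethyl member, -46.8 kcal/mol, is higher than that for the difluoromethyl member, -49.0 kcal/mol.

One more pair of barriers belongs on the board. The cyanomethyl member shows a 20.8 kcal/mol barrier in electronic energy above the complex of the two partners at B3LYP-D3(BJ)/def2-SVP in the gas phase for the cyanomethyl member. The difluoromethyl member shows a 17.5 kcal/mol barrier in electronic energy above the complex of the two partners at B3LYP-D3(BJ)/def2-SVP in the gas phase for the difluoromethyl member.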